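The step is drawn as `Fc1ccccc1[CH2:3][OH:4].CC/[CH:6]=[N:7]/C>>Fc1ccccc1[CH:3]=[O:4].CC[CH2:6][NH:7]C`. C3 bears the aromatic ring, O4 and H3, and O4 bears H4. The ring has a fluorine on the carbon next to the one that holds C3. C6 carries an ethyl group and is double-bonded to N7, which carries a methyl group.

As drawn, from left to right, this step is an uncatalysed transfer of two hydrogens from an alcohol to an imine.

As drawn, H3 moves from C3 to C6 and H4 moves from O4 to N7. H3-C3 and O4-H4 break, while H3-C6 and H4-N7 form. C3-O4 rises to a double bond, and C6-N7 drops to a single bond.

The forecaster reasoned that both hydrogens would be in flight at once. It reasoned that considerable charge separation would develop with no catalyst to mediate the transfer. The ring on C3 should help a little by conjugation with the developing carbonyl. The two effects of the ortho fluorine should nearly cancel. The forecaster expected the ethyl and methyl groups to leave the imine only modestly electrophilic, and it reasoned that this would keep the barrier high.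

For the energy balance, the forecaster reasoned that the alcohol would pay energy to become the aldehyde and that conjugation with the ring would soften the cost. It reasoned that the imine would release a somewhat larger amount on taking up the two hydrogens. The balance should then lie downhill.

Unless something else is named, barriers are counted from the separated molecules and given in electronic energy, in the gas phase, at ωB97M-V/def2-TZVP//B3LYP-D3(BJ)/def2-SVP. The calculation gives a barrier that comes to 25.6 kcal/mol above the separated molecules, in electronic energy at ωB97M-V/def2-TZVP//B3LYP-D3(BJ)/def2-SVP in the gas phase. The blind forecast of 36.0 kcal/mol for the barrier in electronic energy above the separated molecules at ωB97M-V/def2-TZVP//B3LYP-D3(BJ)/def2-SVP in the gas phase proved 10.4 kcal/mol too high.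

The separated molecules are one starting point of the count. The two partners can also meet beforehand, and the path then has a barrier that comes to 35.9 kcal/mol above the complex of the two partners, in electronic energy at ωB97M-V/def2-TZVP//B3LYP-D3(BJ)/def2-SVP in the gas phase.

The geometries can stay as they are while the level changes. With the saddle point and the minima on both sides kept as optimised at B3LYP-D3(BJ)/def2-SVP, the barrier in electronic energy above the separated molecules in the gas phase comes to 15.4 kcal/mol at B3LYP-D3(BJ)/def2-SVP, 16.6 kcal/mol at B3LYP-D3(BJ)/6-31G(d), 25.3 kcal/mol at M06-2X/6-311+G(d,p), 18.4 kcal/mol at PBE0-D3(BJ)/def2-TZVP and 25.6 kcal/mol at ωB97M-V/def2-TZVP. Each alternative can be set beside the level of the geometries. In electronic energy in the gas phase, the change from B3LYP-D3(BJ)/def2-SVP to B3LYP-D3(BJ)/6-31G(d)//B3LYP-D3(BJ)/def2-SVP raises the barrier, counted from the separated molecules, by 1.2 kcal/mol. In electronic energy in the gas phase, the change from B3LYP-D3(BJ)/def2-SVP to PBE0-D3(BJ)/def2-TZVP//B3LYP-D3(BJ)/def2-SVP raises the barrier, counted from the separated molecules, by 3.0 kcal/mol. In electronic energy in the gas phase, the change from B3LYP-D3(BJ)/def2-SVP to M06-2X/6-311+G(d,p)//B3LYP-D3(BJ)/def2-SVP raises the barrier, counted from the separated molecules, by 9.9 kcal/mol.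

Continuum media come last. At B3LYP-D3(BJ)/def2-SVP, in electronic energy, a conductor-like polarizable continuum model of acetonitrile in place of the gas phase raises the barrier, counted from the separated molecules, by 1.2 kcal/mol; at B3LYP-D3(BJ)/def2-SVP, in electronic energy, the SMD (solvation model based on density) continuum model of acetonitrile in place of the gas phase raises the barrier, counted from the separated molecules, by 1.3 kcal/mol. The second medium is toluene. At B3LYP-D3(BJ)/def2-SVP, in electronic energy, a conductor-like polarizable continuum model of toluene in place of the gas phase moves the barrier, counted from the separated molecules, by 0.8 kcal/mol: the two values count as about the same; at B3LYP-D3(BJ)/def2-SVP, in electronic energy, the SMD (solvation model based on density) continuum model of toluene in place of the gas phase moves the barrier, counted from the separated molecules, by 0.9 kcal/mol: the two values count as about the same.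

The path ends with a reaction energy that comes to 0.9 kcal/mol between the minima at the two ends of the path, in electronic energy at ωB97M-V/def2-TZVP//B3LYP-D3(BJ)/def2-SVP in the gas phase. The path also shows a reaction energy that comes to -0.7 kcal/mol between the minima at the two ends of the path, in electronic energy at B3LYP-D3(BJ)/def2-SVP in the gas phase. The molecules show a reaction energy that comes to -4.6 kcal/mol between the separate, relaxed molecules of the two sides, in electronic energy at ωB97M-V/def2-TZVP//B3LYP-D3(BJ)/def2-SVP in the gas phase. The blind forecast of -3.0 kcal/mol for the reaction energy in electronic energy between the separate, relaxed molecules of the two sides at ωB97M-V/def2-TZVP//B3LYP-D3(BJ)/def2-SVP in the gas phase proved 1.6 kcal/mol too high, which counts as a hit.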